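`CC(=O)c1ccc[c:2]([O:8]/[C:3](C(F)(F)F)=[N:6]/C)c1`

C2 is a carbon of a benzene ring that also carries an acetyl group, and O8 is the atom joined to it. O8 leads on to C3, which bears a trifluoromethyl group and is double-bonded to N6, and N6 carries a methyl group. The drawn step connects this structure with its isomer: `CC(=O)c1ccc[c:2]([O:8]/[C:3](C(F)(F)F)=[N:6]/C)c1>>CC(=O)c1ccc[c:2]([N:6](C)[C:3](C(F)(F)F)=[O:8])c1`.

C2-N6 forms and C2-O8 breaks. O8-C3 rises to a double bond and C3-N6 drops to a single bond. N6 keeps its methyl group on both sides, and C3 keeps its trifluoromethyl group.

The step drawn here, read from left to right, is a Chapman rearrangement.

The saddle point and the minima on both sides were optimised at B3LYP-D3(BJ)/def2-SVP, and every other level named below is a single point on those structures. Two questions are open. What does the climb to the saddle point cost at each level? How far does each of those numbers stand from the one at the level of the geometry?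

Take the cost first. For the numbers that come, energies are given in electronic energy at B3LYP-D3(BJ)/def2-SVP in the gas phase and a barrier is counted from the reactant at its lowest located minimum, unless something else is named. Passing the saddle point takes, in the calculation, a barrier that comes to 43.4 kcal/mol in electronic energy above the reactant at its lowest located minimum at B3LYP-D3(BJ)/def2-SVP in the gas phase.

The single points begin with one functional on three basis sets. The first basis set brings a barrier that comes to 45.4 kcal/mol in electronic energy above the reactant at its lowest located minimum at ωB97X-D/def2-SVP//B3LYP-D3(BJ)/def2-SVP in the gas phase. The second brings a barrier that comes to 43.6 kcal/mol in electronic energy above the reactant at its lowest located minimum at ωB97X-D/def2-TZVP//B3LYP-D3(BJ)/def2-SVP in the gas phase. The third brings a barrier that comes to 43.4 kcal/mol in electronic energy above the reactant at its lowest located minimum at ωB97X-D/6-311+G(d,p)//B3LYP-D3(BJ)/def2-SVP in the gas phase. Another functional on the second of these basis sets yields a barrier that comes to 43.3 kcal/mol in electronic energy above the reactant at its lowest located minimum at ωB97M-V/def2-TZVP//B3LYP-D3(BJ)/def2-SVP in the gas phase. One more functional on that same basis set yields a barrier that comes to 47.0 kcal/mol in electronic energy above the reactant at its lowest located minimum at M06-2X/def2-TZVP//B3LYP-D3(BJ)/def2-SVP in the gas phase.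

What energy separates the two minima, `C/N=C(/Oc1cccc(C(C)=O)c1)C(F)(F)F` and `CC(=O)c1cccc(N(C)C(=O)C(F)(F)F)c1`? The calculation first assigns the step a -21.1 kcal/mol reaction energy in electronic energy between the reactant and the product, each at its lowest located minimum at B3LYP-D3(BJ)/def2-SVP in the gas phase. The opening functional on its first two basis sets brings a -22.8 kcal/mol reaction energy in electronic energy between the reactant and the product, each at its lowest located minimum at ωB97X-D/def2-SVP//B3LYP-D3(BJ)/def2-SVP in the gas phase and a -21.7 kcal/mol reaction energy in electronic energy between the reactant and the product, each at its lowest located minimum at ωB97X-D/def2-TZVP//B3LYP-D3(BJ)/def2-SVP in the gas phase. Its third basis set brings a -23.2 kcal/mol reaction energy in electronic energy between the reactant and the product, each at its lowest located minimum at ωB97X-D/6-311+G(d,p)//B3LYP-D3(BJ)/def2-SVP in the gas phase. The two remaining single points give a -21.1 kcal/mol reaction energy in electronic energy between the reactant and the product, each at its lowest located minimum at ωB97M-V/def2-TZVP//B3LYP-D3(BJ)/def2-SVP in the gas phase and a -19.4 kcal/mol reaction energy in electronic energy between the reactant and the product, each at its lowest located minimum at M06-2X/def2-TZVP//B3LYP-D3(BJ)/def2-SVP in the gas phase.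

That leaves the second question, taken in the same sequence. For the first basis set, from B3LYP-D3(BJ)/def2-SVP to ωB97X-D/def2-SVP//B3LYP-D3(BJ)/def2-SVP the barrier, counted from the reactant at its lowest located minimum, rises by 2.0 kcal/mol; both barriers are in electronic energy in the gas phase. For the second, from B3LYP-D3(BJ)/def2-SVP to ωB97X-D/def2-TZVP//B3LYP-D3(BJ)/def2-SVP the barrier, counted from the reactant at its lowest located minimum, moves by 0.2 kcal/mol: the two values count as about the same; both barriers are in electronic energy in the gas phase. For the third, from B3LYP-D3(BJ)/def2-SVP to ωB97X-D/6-311+G(d,p)//B3LYP-D3(BJ)/def2-SVP the barrier, counted from the reactant at its lowest located minimum, moves by 0.0 kcal/mol: the two values count as about the same; both barriers are in electronic energy in the gas phase. Turning to the next functional, from B3LYP-D3(BJ)/def2-SVP to ωB97M-V/def2-TZVP//B3LYP-D3(BJ)/def2-SVP the barrier, counted from the reactant at its lowest located minimum, moves by 0.1 kcal/mol: the two values count as about the same; both barriers are in electronic energy in the gas phase. For the final one, from B3LYP-D3(BJ)/def2-SVP to M06-2X/def2-TZVP//B3LYP-D3(BJ)/def2-SVP the barrier, counted from the reactant at its lowest located minimum, rises by 3.6 kcal/mol; both barriers are in electronic energy in the gas phase.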